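`CC(C)(C)Oc1ccc[c:1]([N:4]=[N+:9]=[N-:6])[n:8]1>>CC(C)(C)Oc1ccc[c:1]2[n:4][n:9][n:6][n:8]12`

`c1cc(-c2ccoc2)[n:8][c:1]([N:4]=[N+:9]=[N-:6])c1>>c1cc(-c2ccoc2)[n:8]2[n:6][n:9][n:4][c:1]2c1`

The two reactions drawn here belong to one class: read from left to right, each is an azide-tetrazole ring closure.

One group separates the two structures: the tert-butoxy member has a tert-butoxy group, bound through its oxygen, at the place where the 3-furyl member has a 3-furyl group, a furan ring bound through one of its ring carbons. Everything else in the two molecules is the same. Each is a pyridine with an azide chain on C1, a ring carbon bonded to the ring nitrogen N8. The chain runs from N4 on C1 through N9 to the terminal N6, with a formal positive charge on N9 and a formal negative charge on N6. The changed group stands on the other ring carbon bonded to N8. It therefore sits next to an atom that gains a bond, and none of its own atoms is labelled as reacting. In both reactions the new bond is N8-N6, and no bond breaks as drawn. C1-N4 gains double-bond character in the same step. Each product has a tetrazole ring, made of four nitrogens and one carbon, fused to the six-membered pyridine ring. The two rings share C1 and N8. Neither product carries a formal charge, and the tert-butoxy or 3-furyl group stands unchanged on the pyridine ring, next to N8.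

The zero of both barriers is the reactant at its lowest located minimum; the level B3LYP-D3(BJ)/def2-SVP and the gas phase apply to every barrier here; both kinds of energy rest on the geometries computed at B3LYP-D3(BJ)/def2-SVP, and the harmonic frequencies are computed there too; at 1.0 kcal/mol or less a gap counts as too close to call; 298.15 K and 1 atm, ideal gas, are the conditions of the free energies. For the tert-butoxy member the barrier in electronic energy is 25.1 kcal/mol, for the 3-furyl member it is 19.6 kcal/mol: the 3-furyl member has the lower barrier, by 5.5 kcal/mol. In free energy the barrier is 25.2 kcal/mol for the tert-butoxy member and 20.1 kcal/mol for the 3-furyl member; the 3-furyl member's is the lower by 5.1 kcal/mol. Going from electronic energy to free energy, the barrier of the tert-butoxy member moves by +0.1 kcal/mol, that of the 3-furyl member by +0.5 kcal/mol; the gap, the 3-furyl member's barrier less the tert-butoxy member's, goes from -5.5 kcal/mol to -5.1 kcal/mol: a move of 0.4 kcal/mol. Taking the counted pairs of the class together, 442 pairs of 386 reactions, 0.3 kcal/mol is the median size of a barrier's move and 0.1 kcal/mol that of a gap's; eight of ten gaps move by 0.3 kcal/mol or less; counted over the 85 pairs whose gap is called in electronic energy: the same order in free energy in 82, the other order in none, too close to call in 3; this pair is one of those counted. Turning to a further pair of the class, the gap in free energy is estimated as the gap in electronic energy, plus or minus 0.3 kcal/mol in eight cases of ten; a barrier by itself moves by 0.3 kcal/mol in the median, at least twice as far as a gap (0.1 kcal/mol); what is counted is what the change of the kind of energy does to a pair's gap, not the error of the harmonic treatment. This pair's gap moves by 0.4 kcal/mol, beyond the allowance of 0.3 kcal/mol; the order of the two holds, with the 3-furyl member the lower in electronic energy as in free energy.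

How often such an estimate holds was counted on some computed cases of the class; for further cases it may hold less often.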